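Six reacting atoms form the ring at the saddle point of this step, and at that saddle point the ring is a boat: `C[C:3]([O:5][C@@H:4](c1ccc(O)cc1)[CH:8]=[CH2:1])=[CH2:7]>>C[C:3](=[O:5])[CH2:7][CH2:1]/[CH:8]=[CH:4]/c1ccc(O)cc1`

Which atoms are they? In the reactant, C7 is the methylene end of the double bond on C3, and C3 also carries a methyl group. C3 is bonded to O5, O5 to C4, and C4, which bears the hydroxyphenyl ring, to C8. C8 is double bonded to C1. The chain therefore runs C7, C3, O5, C4, C8, C1, and its two ends are C7 and C1.

What changes along that chain? C7-C1 forms and O5-C4 breaks. C3-O5 rises to a double bond and C4-C8 rises to a double bond, while C7-C3 and C8-C1 each drop to a single bond. The step drawn here, read from left to right, is a Claisen-type [3,3]-sigmatropic rearrangement of an allyl vinyl or allyl aryl ether, sulfide or amine.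

The saddle point and the minima on both sides were optimised at B3LYP-D3(BJ)/def2-SVP. How high is the barrier at that level, and what number does each other level give? What reaction energy belongs to the step at each level?

What follows is electronic energy at B3LYP-D3(BJ)/def2-SVP in the gas phase, with each barrier counted from the reactant at its lowest located minimum, wherever nothing else is named. The step has a barrier of 25.3 kcal/mol in electronic energy above the reactant at its lowest located minimum at B3LYP-D3(BJ)/def2-SVP in the gas phase.

What do the other levels give as single points on these structures? The calculation arrives at a barrier of 33.9 kcal/mol in electronic energy above the reactant at its lowest located minimum at M06-2X/def2-TZVP//B3LYP-D3(BJ)/def2-SVP in the gas phase. Next comes a barrier of 27.3 kcal/mol in electronic energy above the reactant at its lowest located minimum at PBE0-D3(BJ)/def2-TZVP//B3LYP-D3(BJ)/def2-SVP in the gas phase. The third level yields a barrier of 32.9 kcal/mol in electronic energy above the reactant at its lowest located minimum at ωB97M-V/def2-TZVP//B3LYP-D3(BJ)/def2-SVP in the gas phase. The fourth yields a barrier of 34.1 kcal/mol in electronic energy above the reactant at its lowest located minimum at ωB97X-D/def2-SVP//B3LYP-D3(BJ)/def2-SVP in the gas phase.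

Where does the product lie at these levels? The starting level yields a reaction energy that comes to -23.2 kcal/mol in electronic energy between the reactant and the product, each at its lowest located minimum at B3LYP-D3(BJ)/def2-SVP in the gas phase. Then comes a reaction energy that comes to -20.5 kcal/mol in electronic energy between the reactant and the product, each at its lowest located minimum at M06-2X/def2-TZVP//B3LYP-D3(BJ)/def2-SVP in the gas phase. The step next shows a reaction energy that comes to -24.1 kcal/mol in electronic energy between the reactant and the product, each at its lowest located minimum at PBE0-D3(BJ)/def2-TZVP//B3LYP-D3(BJ)/def2-SVP in the gas phase. The third single point yields a reaction energy that comes to -21.8 kcal/mol in electronic energy between the reactant and the product, each at its lowest located minimum at ωB97M-V/def2-TZVP//B3LYP-D3(BJ)/def2-SVP in the gas phase. The fourth yields a reaction energy that comes to -24.0 kcal/mol in electronic energy between the reactant and the product, each at its lowest located minimum at ωB97X-D/def2-SVP//B3LYP-D3(BJ)/def2-SVP in the gas phase.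

How large is each shift of the barrier, taken level by level in the same order? Set against B3LYP-D3(BJ)/def2-SVP, M06-2X/def2-TZVP//B3LYP-D3(BJ)/def2-SVP raises the barrier, counted from the reactant at its lowest located minimum, by 8.6 kcal/mol; both barriers are in electronic energy in the gas phase. For the next level, set against B3LYP-D3(BJ)/def2-SVP, PBE0-D3(BJ)/def2-TZVP//B3LYP-D3(BJ)/def2-SVP raises the barrier, counted from the reactant at its lowest located minimum, by 2.0 kcal/mol; both barriers are in electronic energy in the gas phase. For the third, set against B3LYP-D3(BJ)/def2-SVP, ωB97M-V/def2-TZVP//B3LYP-D3(BJ)/def2-SVP raises the barrier, counted from the reactant at its lowest located minimum, by 7.6 kcal/mol; both barriers are in electronic energy in the gas phase. For the fourth, set against B3LYP-D3(BJ)/def2-SVP, ωB97X-D/def2-SVP//B3LYP-D3(BJ)/def2-SVP raises the barrier, counted from the reactant at its lowest located minimum, by 8.8 kcal/mol; both barriers are in electronic energy in the gas phase.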